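In the reaction `C[S:6](C)=O.C1CC1[C:2](=[O:3])[O:7][OH:9]>>C[S:6](C)(=O)=[O:9].C1CC1[C:2]([OH:3])=[O:7]`, the bonds to be made are S6-O9 and H9-O3, and the bonds to be broken are O9-H9 and O9-O7. The step drawn here, read from left to right, is an oxidation of a sulfoxide to a sulfone by a peracid. The barrier is computed for the neutral sulfoxide and the neutral peracid in the gas phase, so it gives no rate, and this step alone does not show how a sulfoxide compares with its sulfide. The sulfoxide has S6 as its reacting atom, which carries two methyl groups and one doubly bonded oxygen. The peracid has a three-membered carbon ring attached to C2, the carbon of its carbonyl group. C2 bears O3 as the doubly bonded oxygen and O7 by a single bond. O7 is joined to O9, and O9 bears H9 at the end of the chain. H9 and O3 are linked through O9, O7 and C2, a path of four bonds within one molecule. S6 and O9 stand in separate molecules on the left of the arrow, and neither molecule carries a formal charge as drawn. In the sulfone, S6 bears O9 as a new doubly bonded oxygen beside the one it had. In the carboxylic acid, C2-O3 drops to a single bond and O3 bears the former H9, and O7-C2 rises to a double bond. Measured from the separated molecules, the two barriers share one level, B3LYP-D3(BJ)/def2-SVP, which also gave geometries and harmonic frequencies; each gas counts as ideal, 1 atm, 298.15 K; in this class two molecules meet at the saddle point. A free energy of activation holds more than the electronic barrier: the changes in zero-point energy and thermal enthalpy, and the entropy change times minus the temperature. The electronic barrier of this step, 6.0 kcal/mol, becomes 16.9 kcal/mol in free energy: the correction amounts to +10.9 kcal/mol. Taken alone the entropy term amounts to +10.9 kcal/mol; joining two freely moving molecules into one unit at the saddle point trades translation and rotation for vibration. 53 steps counted for the class: a median correction of +11.0 kcal/mol, four in five between +10.4 kcal/mol and +11.7 kcal/mol; this step's correction lies inside that range. For a further step of the class: its electronic barrier plus 11.0 kcal/mol, margin 0.7 kcal/mol: enough in at least four of five counted steps. Tried on this step: 6.0 kcal/mol and 11.0 kcal/mol add up to 17.0 kcal/mol; the calculation gives 16.9 kcal/mol: 0.1 kcal/mol off, inside the margin.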